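Right, everyone, eyes on the board. Here is the reactant with its atoms numbered: `CCC[C:6]1=[C:5](C)[CH2:2][S:3](=O)(=O)[CH2:1]1`. You see a ring of five atoms, one sulfur and four carbons. What sits on the reacting atoms? The sulfur, S3, carries two doubly bonded oxygens, and a methylene carbon stands on each side of it, C1 on one and C2 on the other. Beside C1 you find C6, which bears a propyl group. Beside C2 you find C5, which bears a methyl group. C5 and C6 are joined by the one carbon-carbon double bond of the ring.

Now write out the whole change: `CCC[C:6]1=[C:5](C)[CH2:2][S:3](=O)(=O)[CH2:1]1>>CCC[C:6]([C:5](C)=[CH2:2])=[CH2:1].O=[S:3]=O`. What has to happen? Two bonds break, C2-S3 and C1-S3, and the sulfur leaves with both of its oxygens as sulfur dioxide, `O=S=O`. C2-C5 rises to a double bond, C6-C1 rises to a double bond, and C5-C6 drops to a single bond. What stays behind is the diene `[CH2:2]=[C:5](C)[C:6](=[CH2:1])CCC`. Its four-carbon chain runs C1, C6, C5, C2, with the methylene carbons at the two ends, the propyl group still on C6 and the methyl group still on C5.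

That leaves you with three open questions. Where on the path does the transition state lie? How high is the climb to it? And do the two carbon-sulfur bonds go together or one after the other? Let's walk the path from the reactant end to the product end and take them as they come.

You need two conventions for all that comes. The level is B3LYP-D3(BJ)/def2-SVP in the gas phase and the energies are given in electronic energy, unless something else is named; a barrier is counted from the minimum at the reactant end of the path. Also, bond orders are Wiberg bond orders in the IAO basis.

Keep your eye on the two bonds to sulfur and on the energy beside them. Where do the atoms stand at our first stop? 2% into the stretch of the path in which the bonds change, the electronic energy at B3LYP-D3(BJ)/def2-SVP in the gas phase stands at 6.0 kcal/mol above the minimum at the reactant end of the path; C2-S3 is 1.86 Å long (bond order 0.72), C1-S3 is 1.88 Å long (0.71).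

What do you look at next? Stay with the same atoms: the distance from S3 to each methylene carbon, the bond order that goes with each distance, and the energy. Now we want the top of the pass. Where is the transition state? The transition state comes at 51% of the stretch of the path in which the bonds change. Look at the two bonds to sulfur at that spot. 51% into the stretch of the path in which the bonds change, the electronic energy at B3LYP-D3(BJ)/def2-SVP in the gas phase stands at 20.9 kcal/mol above the minimum at the reactant end of the path; C2-S3 is 2.23 Å long (bond order 0.39), C1-S3 is 2.38 Å long (0.31). And how does that spot rate? Judged by how far the bond changes have come, the transition state is central.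

How high is the climb, then? The path has a barrier in electronic energy above the minimum at the reactant end of the path at B3LYP-D3(BJ)/def2-SVP in the gas phase that comes to 20.9 kcal/mol. Beside it stands a barrier in electronic energy above the minimum at the reactant end of the path at ωB97M-V/def2-TZVP//B3LYP-D3(BJ)/def2-SVP in the gas phase that comes to 35.5 kcal/mol.

One question remains, the one about the two carbon-sulfur bonds. Take each bond in turn. C2-S3 is half changed at 50% of the stretch of the path in which the bonds change. For the other bond, C1-S3 is half changed at 45% of that stretch. And the path as a whole? Along the path the bonds change in one stage.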